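I take the drawing as it stands: `F[C:9]([CH:5]=[CH2:6])=[CH2:2].Fc1c(F)c(F)c(C[CH:3]=[O:7])c(F)c1F>>Fc1c(F)c(F)c(C[C@@H:3]2[CH2:2][C:9](F)=[CH:5][CH2:6][O:7]2)c(F)c1F`. C2-C3 forms. C6-O7 forms. C3-O7 drops to a single bond. C2-C9 drops to a single bond, C5-C6 drops to a single bond, and C9-C5 rises to a double bond. So the chain C2, C9, C5, C6 and the pair C3, O7 close into a ring of six atoms in the product, with the fluorine on C9 and the side chain on C3. At the saddle point the reacting atoms form a ring of six atoms, and the shape is endo.

As drawn, from left to right, this step is a hetero-Diels-Alder reaction of a diene with a heterodienophile.

Now I want a number for this saddle point. How high is it? Counted from where, in which kind of energy, at which level, in which medium? I settle the convention before I write anything down. Unless something else is named, an energy here is an electronic energy at ωB97M-V/def2-TZVP on geometries from B3LYP-D3(BJ)/def2-SVP in the gas phase and a barrier is counted from the separated molecules. That is my anchor: the step has a barrier of 23.3 kcal/mol above the separated molecules, in electronic energy at ωB97M-V/def2-TZVP//B3LYP-D3(BJ)/def2-SVP in the gas phase.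

I keep the same saddle point and change the kind of energy, one term at a time. Zero-point energy is the vibrational energy that a molecule keeps even in its lowest vibrational state. With that term, the step has a barrier of 25.3 kcal/mol above the separated molecules, in electronic energy with zero-point energy at ωB97M-V/def2-TZVP//B3LYP-D3(BJ)/def2-SVP in the gas phase. Enthalpy is the next kind, and I note a barrier of 24.5 kcal/mol above the separated molecules, in enthalpy at ωB97M-V/def2-TZVP//B3LYP-D3(BJ)/def2-SVP in the gas phase. Free energy comes after that, and here I write down a barrier of 38.3 kcal/mol above the separated molecules, in free energy (harmonic, 1 atm) at ωB97M-V/def2-TZVP//B3LYP-D3(BJ)/def2-SVP in the gas phase. Now I take the treatment of the low modes, and the step has a barrier of 39.5 kcal/mol above the separated molecules, in free energy (low modes after Grimme, 1 atm) at ωB97M-V/def2-TZVP//B3LYP-D3(BJ)/def2-SVP in the gas phase. Next comes the standard state, back with the harmonic treatment, which leaves a barrier of 36.4 kcal/mol above the separated molecules, in free energy (harmonic, 1 M) at ωB97M-V/def2-TZVP//B3LYP-D3(BJ)/def2-SVP in the gas phase. Last in this row, I take both of those choices at once and note a barrier of 37.7 kcal/mol above the separated molecules, in free energy (low modes after Grimme, 1 M) at ωB97M-V/def2-TZVP//B3LYP-D3(BJ)/def2-SVP in the gas phase.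

Now I hold the geometries and change the level. One set of structures, the saddle point and the minima on both sides as optimised at B3LYP-D3(BJ)/def2-SVP, gives a barrier in electronic energy above the separated molecules in the gas phase of 17.8 kcal/mol at B3LYP-D3(BJ)/def2-SVP, 24.8 kcal/mol at B3LYP/6-31G(d), 18.6 kcal/mol at PBE0-D3(BJ)/def2-TZVP and 23.3 kcal/mol at ωB97M-V/def2-TZVP. I measure each against the geometry's own level. Going from B3LYP-D3(BJ)/def2-SVP to B3LYP/6-31G(d)//B3LYP-D3(BJ)/def2-SVP, in electronic energy in the gas phase, raises the barrier, counted from the separated molecules, by 7.0 kcal/mol. Going from B3LYP-D3(BJ)/def2-SVP to PBE0-D3(BJ)/def2-TZVP//B3LYP-D3(BJ)/def2-SVP, in electronic energy in the gas phase, moves the barrier, counted from the separated molecules, by 0.8 kcal/mol: the two values count as about the same.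

The continuum models come last. I take one solvent under two models. The barrier, counted from the separated molecules, rises by 1.7 kcal/mol on the way from the gas phase into a conductor-like polarizable continuum model of acetonitrile, at B3LYP-D3(BJ)/def2-SVP, in electronic energy. The barrier, counted from the separated molecules, rises by 1.1 kcal/mol on the way from the gas phase into the SMD (solvation model based on density) continuum model of acetonitrile, at B3LYP-D3(BJ)/def2-SVP, in electronic energy. I turn to the other solvent, under the same two models. The barrier, counted from the separated molecules, moves by 0.9 kcal/mol on the way from the gas phase into a conductor-like polarizable continuum model of toluene, at B3LYP-D3(BJ)/def2-SVP, in electronic energy: the two values count as about the same. The barrier, counted from the separated molecules, moves by 0.5 kcal/mol on the way from the gas phase into the SMD (solvation model based on density) continuum model of toluene, at B3LYP-D3(BJ)/def2-SVP, in electronic energy: the two values count as about the same.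

Where does the step lead? It leads to the ring `FC1=CCO[C@H](Cc2c(F)c(F)c(F)c(F)c2F)C1`. The path has a reaction energy that comes to -22.2 kcal/mol between the minima at the two ends of the path, in electronic energy at B3LYP-D3(BJ)/def2-SVP in the gas phase. The path also has a reaction energy that comes to -23.8 kcal/mol between the minima at the two ends of the path, in electronic energy at ωB97M-V/def2-TZVP//B3LYP-D3(BJ)/def2-SVP in the gas phase.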